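`CCc1cccc([C:6]#[N+:5][S-:8])c1.CO[CH:4]=[CH2:7]>>CCc1cccc([C:6]2=[N:5][S:8][C@@H:4](OC)[CH2:7]2)c1`

`COC(=O)c1cccc([C:6]#[N+:5][S-:8])c1.CO[CH:4]=[CH2:7]>>COC(=O)c1cccc([C:6]2=[N:5][S:8][C@H:4](OC)[CH2:7]2)c1`

The two reactions shown share their class: either one, taken from left to right as drawn, is a 1,3-dipolar cycloaddition of a nitrile sulfide to an alkene.

Both the ethyl member and the methoxycarbonyl member have on their left-hand side the same alkene, methyl vinyl ether, and a nitrile sulfide whose carbon C6 is bonded to a benzene ring. In the alkene, C4 carries the methoxy group and is double-bonded to the methylene end C7. In the nitrile sulfide, C6 is triple-bonded to N5, and N5 is bonded to S8; as drawn, N5 bears a formal positive charge and S8 a formal negative one. The left-hand side of each reaction holds two molecules and the right-hand side one. That one molecule contains a five-membered ring with one nitrogen and one sulfur in it. Its ring runs through C6, N5, S8, C4 and C7. C6-C7 and S8-C4 are the new bonds. C7-C4 drops to a single bond, C6-N5 is a double bond on the right-hand side, and the formal charges on N5 and S8 are gone. The two members differ in one group: the ethyl member has an ethyl group, the methoxycarbonyl member a methoxycarbonyl group. On each side of both reactions, that group stands on the benzene ring, meta to the ring carbon that carries C6. It is attached neither to an atom whose bonds change nor to a neighbour of one; between C6 and the carbon bearing the group lie two ring carbons.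

The level B3LYP-D3(BJ)/def2-SVP and the gas phase are common to the four reaction energies; both reaction energies are defined alike: the difference between the separate, relaxed molecules of the two sides, with the left-hand side subtracted; lower means further towards the negative; at 1.0 kcal/mol or less apart, two reaction energies are too close to call; structures are not part of the comparison: reactants and products are those of B3LYP-D3(BJ)/def2-SVP, and so are the harmonic frequencies; free energy is meant at 298.15 K, with each molecule as an ideal gas at 1 atm; where two molecules become one, the free motion of two is traded for vibration in one, and the entropy so lost puts the reaction energy in free energy above the electronic one.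

In electronic energy, -42.2 kcal/mol is computed as the reaction energy of the ethyl member, -43.6 kcal/mol as that of the methoxycarbonyl member, so that the methoxycarbonyl member lies 1.4 kcal/mol lower.

The ethyl member has a reaction energy of -25.7 kcal/mol in free energy, the methoxycarbonyl member one of -26.8 kcal/mol, so that the methoxycarbonyl member lies 1.1 kcal/mol lower.

The difference, the methoxycarbonyl member's reaction energy less the ethyl member's, is what a formal exchange would cost or give: the methoxycarbonyl member's reaction forwards together with the ethyl member's backwards.

As the kind of energy changes, the ethyl member's reaction energy shifts by +16.5 kcal/mol, the methoxycarbonyl member's by +16.8 kcal/mol; that takes the difference from -1.4 kcal/mol to -1.1 kcal/mol: a change of 0.3 kcal/mol.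

In this class, where 1,131 pairs of 621 reactions are counted, the median sizes are 17.4 kcal/mol for the shift of a reaction energy and 0.7 kcal/mol for the change of a difference; in eight pairs out of ten the change stays at 1.4 kcal/mol or less; for the 879 pairs that can be ranked in electronic energy, the ranking in free energy is the same in 802, reversed in none and too close to call in 77; that count includes this pair.

For one more pair from the class, take the difference in free energy to be its value in electronic energy: within 1.4 kcal/mol of that value eight times out of ten; the ranking is kept in 802 of 879 ranked pairs; one reaction energy alone shifts by 17.4 kcal/mol in the median, at least double the 0.7 kcal/mol of a difference; whether the harmonic treatment is right in itself, these counts do not say.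

This pair's own difference changes by 0.3 kcal/mol between the two settings, within the rule's 1.4 kcal/mol; the methoxycarbonyl member stays the lower member, in electronic energy and in free energy.

How often such an estimate holds was counted on some computed cases of the class; for further cases it may hold less often.

B3LYP-D3(BJ)/def2-SVP puts the electronic reaction energies too high: on the same geometries ωB97M-V/def2-TZVP gives -50.0 kcal/mol for the ethyl member and -51.6 kcal/mol for the methoxycarbonyl member.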